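Which bonds change between the named atoms in `N#Cc1cccc([CH2:1][OH:6])c1.CC(C)[CH:9]=[O:7]>>N#Cc1cccc([CH:1]=[O:6])c1.CC(C)[CH2:9][OH:7]`, and what sits at those atoms?

The alcohol `N#Cc1cccc([CH2:1][OH:6])c1` has its reacting carbon, C1, as a methylene carbon on a benzene ring. That ring bears a cyano group meta to C1, with one ring carbon between the two substituents, and the ring carbon that holds C1 is the one ring atom joined to a reacting atom. C1 holds the hydroxyl oxygen O6, the hydrogen H1 and one hydrogen without a label; O6 holds H6. The aldehyde `CC(C)[CH:9]=[O:7]` has its reacting carbon, C9, joined to an isopropyl group and to one hydrogen, and by a double bond to O7.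

The step drawn here, read from left to right, is an uncatalysed transfer of two hydrogens from an alcohol to a carbonyl group.

H1 stands on carbon on both sides of the arrow, and H6 stands on oxygen on both sides. On the carbon side, H1-C1 breaks and H1-C9 forms. On the oxygen side, O6-H6 breaks and H6-O7 forms. C1-O6 rises to a double bond, and C9-O7 drops to a single bond. In the new aldehyde `N#Cc1cccc([CH:1]=[O:6])c1`, C1 bears the ring, one hydrogen and a doubly bonded O6. In the new alcohol `CC(C)[CH2:9][OH:7]`, C9 bears the isopropyl group, the former H1, its unnamed hydrogen and O7, and O7 bears the former H6.

In this class two molecules meet at the saddle point; its barriers here are measured from the separated molecules, at B3LYP-D3(BJ)/def2-SVP, gas phase, on that level's own geometries and harmonic frequencies. The zero-point energy is the vibrational energy left at absolute zero; the saddle point's share less the starting point's is added to the electronic barrier. This step's barrier: 16.9 kcal/mol in electronic energy, 14.0 kcal/mol with zero-point energy; the correction is -2.9 kcal/mol. Among 131 steps of this class the correction runs from -2.9 kcal/mol to -2.0 kcal/mol in four cases of five, with -2.4 kcal/mol as its median; the step told here lies at the lower end of that range. Taking 2.4 kcal/mol off the electronic barrier of each of these steps gave the one with zero-point energy to within 0.5 kcal/mol in at least four cases in five: the margin to keep. For this step the median correction gives 14.5 kcal/mol, the computed barrier 14.0 kcal/mol: a gap of 0.5 kcal/mol, inside the margin. B3LYP-D3(BJ)/def2-SVP puts this step's electronic barrier too low: on the same geometries ωB97M-V/def2-TZVP gives 25.8 kcal/mol.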